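`c1ccc([CH:2]=[N+:1]=[N-:3])cc1.FC(F)[C:4]#[CH:6]`

What changes in this cycloaddition when the phenyl group on C2 is replaced by an acetyl group?

Start with what the drawing shows. The phenyl member is `c1ccc([CH:2]=[N+:1]=[N-:3])cc1.FC(F)[C:4]#[CH:6]>>FC(F)[C:4]1=[CH:6][C@@H:2](c2ccccc2)[N:1]=[N:3]1`, and the acetyl member is `CC(=O)[CH:2]=[N+:1]=[N-:3].FC(F)[C:4]#[CH:6]>>CC(=O)[C@H:2]1[N:1]=[N:3][C:4](C(F)F)=[CH:6]1`. In both, C2 carries one hydrogen and the varied group, and C2 is joined to N1, which is joined to the end nitrogen N3. On the alkyne, C4 carries the difluoromethyl group and C6 carries a hydrogen. Two bonds form, C2-C6 and N3-C4, while C2-N1 drops to a single bond and C4-C6 drops from a triple to a double bond. The product holds a five-membered ring. So the group we change sits directly on an atom that gains a bond.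

Now, what would one expect from these structures before any calculation? The forecaster reasoned that the difluoromethyl group would make the alkyne an electron-poor partner. It argued that a dipole with a filled frontier orbital lying high on C2 and N3 should then react faster. The acetyl group was expected to withdraw density from C2 and to leave the dipole less nucleophilic. The forecaster thought the phenyl group would leave the dipole more nucleophilic, and it reasoned that phenyl would give up less conjugation on reaching the transition state. The forecaster concluded that the phenyl member would have the lower barrier, and it guessed a size for the gap as well.

From here on, read every energy as electronic energy at ωB97M-V/def2-TZVP on geometries from B3LYP-D3(BJ)/def2-SVP in the gas phase unless the sentence names something else, and every barrier as measured from the separated molecules. The blind forecast that the phenyl member would have the lower barrier holds: the barrier in electronic energy above the separated molecules at ωB97M-V/def2-TZVP//B3LYP-D3(BJ)/def2-SVP in the gas phase for the phenyl member, 12.4 kcal/mol, is lower than that for the acetyl member, 15.1 kcal/mol. On the size of the gap, the blind forecast of 4.0 kcal/mol for the gap by which the phenyl member would lie below the other, both barriers taken in electronic energy above the separated molecules at ωB97M-V/def2-TZVP//B3LYP-D3(BJ)/def2-SVP in the gas phase, came out 1.3 kcal/mol too large, which counts as a hit. As a plain difference, the barrier in electronic energy above the separated molecules at ωB97M-V/def2-TZVP//B3LYP-D3(BJ)/def2-SVP in the gas phase of the phenyl member lies 2.7 kcal/mol below that of the acetyl member.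

Now look inside each transition state. The group sits on C2. The bond to ask about next is C2-C6. In the calculation, C2-C6 at the transition state of the phenyl member, 2.22 Å, is longer than that bond at the transition state of the acetyl member, 2.18 Å. Now take the other new bond, N3-C4. The phenyl member shows N3-C4 at 2.32 Å at the transition state of the phenyl member, and the acetyl member shows N3-C4 at 2.29 Å at the transition state of the acetyl member.

To talk about how far these bonds have come, we need one convention: the bond orders are of Wiberg's kind, in the IAO basis, at B3LYP-D3(BJ)/def2-SVP. With that in hand, the two members are about the same in the mean share of their change in bond order that the two forming bonds have made and the synchronicity, all at the transition state, and the transition state is early in both members.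

Where does the step end? Both members end in the closed ring, and the reaction energy in electronic energy between the separate, relaxed molecules of the two sides at ωB97M-V/def2-TZVP//B3LYP-D3(BJ)/def2-SVP in the gas phase for the acetyl member, -52.1 kcal/mol, is higher than that for the phenyl member, -56.4 kcal/mol.

Finally, returning to the two barriers, the barrier in electronic energy above the separated molecules at B3LYP-D3(BJ)/def2-SVP in the gas phase for the acetyl member, 11.8 kcal/mol, is higher than that for the phenyl member, 9.5 kcal/mol.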